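Faced with `c1(Cc2ccccc2)no[c:1]([CH2:3])n1.O=S(c1ccccc1)([CH:9]=[CH2:8])=O>>c1c(Cc2no[c:1](n2)[CH2:3][CH2:8][CH:9]S(c2ccccc2)(=O)=O)cccc1`, the forecaster reasoned that the carbon radical at C3 should attack the terminal carbon C8. It expected that attack to be easy, and it expected the new radical at C9 to stand next to the sulfonyl group.

What happens here is an addition of a carbon radical to an alkene with an acceptor group.

Which bonds change? The substrate `c1cccc(c1)Cc1n[c:1](on1)[CH2:3]` has C3 joined to C1 of the oxadiazole ring, and the phenyl vinyl sulfone `c1cc(S([CH:9]=[CH2:8])(=O)=O)ccc1` has its sulfonyl group on C9. As drawn, C3-C8 forms and C8-C9 turns into a single bond.

How reactive should the radical at C3 be? The forecaster reasoned that the unpaired electron would spread into the ring, much as in a benzyl radical. It expected part of that stabilisation to be lost on addition. That loss should raise the barrier compared with a primary alkyl radical.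

Would charge transfer help the attack? The forecaster judged that the oxadiazole would make the radical less nucleophilic. The vinyl sulfone should be electron-poor too. The forecaster concluded that the partners would be somewhat mismatched, and that the transition state would gain little from charge transfer.

What of the attraction between the partners? The forecaster assumed that contacts among the rings and the sulfonyl group would hold them together. It expected this attraction to remain largely intact at the saddle point, at a slight cost to the barrier.

How long should the forming bond be? The forecaster reasoned that a stabilised radical should give a transition state a little later than reactive alkyl radicals would. It expected the forming bond to stay long all the same.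

Now the calculation.

The source of both geometries and energies is the neural network potential OrbMol v2. The zero is the partners' complex, in gas-phase electronic energy.

What is the barrier? The calculation arrives at a 13.1 kcal/mol barrier. The blind guess of 11.0 kcal/mol for the barrier lies 2.1 kcal/mol under the calculated value. The same step carries a -13.4 kcal/mol reaction energy, from the first minimum to the last. The start is one located arrangement of the partners, in one conformer, which need not be the lowest.

What do the bond lengths look like? The computed structures give C8-C9 of length 1.32 Å at the reactant end beside C3-C1 of length 1.39 Å at the reactant end. Opposite these stand C8-C9 measuring 1.48 Å at the path's end and C3-C1 measuring 1.49 Å at the product end of the path, along with a C3-C8 separation of 1.55 Å at the product end. Between them lie C8-C9 measuring 1.36 Å in the transition structure and C3-C1 measuring 1.42 Å at the saddle. The forming bond appears there as C3-C8 measuring 2.18 Å at the saddle point. The guess of 2.27 Å for C3-C8 is 0.09 Å longer than the calculated value. The potential was trained to match ωB97M-V in def2-TZVPD.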